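In `C[C:6](=[S:2])[O:9][c:4]1ccc(-c2ccco2)cc1`, C4 is a carbon of a benzene ring and carries O9, and the ring carbon para to C4 bears a furyl group. O9 links C4 to C6. C6 bears a methyl group and a double bond to S2. The product end of the step is `C[C:6]([S:2][c:4]1ccc(-c2ccco2)cc1)=[O:9]`. As drawn, from left to right, this step is a 1,3 shift of an aryl group from oxygen to sulfur in O-aryl thiono compounds. Read from the drawings, C4-S2 forms and C4-O9 breaks. In the same step O9-C6 rises to a double bond and C6-S2 drops to a single bond. C6 keeps its methyl group, and the furyl group stays on the benzene ring. Three questions open from here. How long are the two bonds at C4 at the transition state? How far has each of them come, and where between reactant and product does the structure lie? Which of the two heteroatoms gives up electron density on the way there?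

The optimised transition state, with a single imaginary frequency of 581i cm-1, has C4-S2 at 2.29 Å and C4-O9 at 1.87 Å at the transition state. For comparison, the two ends of the path have C4-O9 at 1.39 Å at the reactant end of the path and C4-S2 at 1.78 Å at the product end of the path. Bond orders give a scale for progress. The bond orders are of Wiberg's kind, in the IAO basis and the charges are IAO charges, at B3LYP-D3(BJ)/def2-SVP. At C4 the saddle point shows a C4-S2 bond order of 0.54 at the transition state and a C4-O9 bond order of 0.43. Between C6 and its two heteroatoms it shows an O9-C6 bond order of 1.49 and a C6-S2 bond order of 1.38. Set against the ends of the path, C4-S2 stands at 53% of its change in bond order, and C4-O9 stands at 55% of its change in bond order. At the transition state, C4-O9 and C4-S2 are about equally far along. The saddle point is central, and the path runs in one stage.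

The charges address the electron question. S2 has a charge of -0.14 e on S2 at the reactant end of the path and a charge of -0.04 e on S2 at the transition state. O9 has a charge of -0.28 e on O9 at the reactant end of the path and a charge of -0.35 e on O9 at the transition state.

How high is the climb to this structure, and where does the step end? Unless something else is named, an energy here is a free energy (low modes after Grimme, 1 M) at B3LYP-D3(BJ)/def2-TZVP on geometries from B3LYP-D3(BJ)/def2-SVP in the gas phase and a barrier is counted from the minimum at the reactant end of the path. The calculation gives a barrier of 38.3 kcal/mol at B3LYP-D3(BJ)/def2-TZVP//B3LYP-D3(BJ)/def2-SVP in the gas phase, in free energy (low modes after Grimme, 1 M), above the minimum at the reactant end of the path. Does a surrounding continuum change the climb? The barrier, counted from the reactant at its lowest located minimum, moves by 0.2 kcal/mol on the way from the gas phase into the SMD (solvation model based on density) continuum model of acetonitrile, at B3LYP-D3(BJ)/def2-SVP, in electronic energy: the two values count as about the same. The step ends with a -14.4 kcal/mol reaction energy at B3LYP-D3(BJ)/def2-TZVP//B3LYP-D3(BJ)/def2-SVP in the gas phase, in free energy (low modes after Grimme, 1 M), between the minima at the two ends of the path.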